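`CC(C)/[CH:7]=[S+:2]/[O-:8].C[C:3]#[C:9]Br>>CC(C)[C@@H:7]1[S:2][O:8][C:3](C)=[C:9]1Br`

`CCC/[CH:7]=[S+:2]/[O-:8].C[C:3]#[C:9]Br>>CCC[C@@H:7]1[S:2][O:8][C:3](C)=[C:9]1Br`

One class holds both reactions shown: taken from left to right as drawn, either one is a 1,3-dipolar cycloaddition of a sulfine (a thiocarbonyl oxide) to an alkyne.

Swap the isopropyl group on C7 for a propyl group and the isopropyl member becomes the propyl member; nothing else in the drawing changes. Each group has three carbons: the isopropyl group is bonded to C7 through its middle carbon, the propyl group through the end of its chain. On the left-hand side of each reaction stand two molecules: the sulfine, with C7 double-bonded to S2 and S2 carrying O8, and the alkyne, whose triple bond joins C3, bearing a methyl group, to C9, bearing bromine. S2 has a formal plus charge and O8 a formal minus charge. On the right-hand side stands one molecule, a five-membered ring running C7, S2, O8, C3, C9. The right-hand side has two bonds that the left-hand side lacks: C7-C9 and O8-C3 form. The C7-S2 bond drops to a single bond. The C9-C3 triple bond is now a double bond inside the ring, and the formal charges are gone. The changed group sits directly on C7 on both sides: on the left on the carbon of the sulfine, on the right on the ring carbon that holds the C7-C9 bond, so it stands on an atom whose bonds change.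

The same structures, those optimised at B3LYP-D3(BJ)/def2-SVP, are used at both levels; both reaction energies are defined alike: the difference between the separate, relaxed molecules of the two sides, with the left-hand side subtracted; lower means further towards the negative; at 1.0 kcal/mol or less apart, two reaction energies are too close to call; only the level changes; the reaction energies stay electronic and in the gas phase.

At B3LYP-D3(BJ)/def2-SVP the reaction energy of the isopropyl member is -71.9 kcal/mol and that of the propyl member -70.7 kcal/mol: the isopropyl member is lower in reaction energy by 1.2 kcal/mol.

At ωB97M-V/def2-TZVP, -59.8 kcal/mol is computed as the reaction energy of the isopropyl member, -59.1 kcal/mol as that of the propyl member; the two differ by 0.7 kcal/mol: too close to call.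

The propyl member's reaction energy less the isopropyl member's equals the energy of an exchange on paper, in which the propyl member's reaction runs forwards and the isopropyl member's backwards.

The isopropyl member's reaction energy shifts by +12.1 kcal/mol between B3LYP-D3(BJ)/def2-SVP and ωB97M-V/def2-TZVP; the propyl member's shifts by +11.6 kcal/mol; the difference reads +1.2 kcal/mol at B3LYP-D3(BJ)/def2-SVP and +0.7 kcal/mol at ωB97M-V/def2-TZVP and so changes by 0.5 kcal/mol.

From 461 reactions of this class 566 pairs were formed and counted: this change of level shifts a reaction energy by 11.6 kcal/mol and the difference within a pair by 0.6 kcal/mol, median sizes; in eight pairs out of ten the difference changes by at most 1.8 kcal/mol; for the 435 pairs that can be ranked at B3LYP-D3(BJ)/def2-SVP, the ranking at ωB97M-V/def2-TZVP is the same in 374, reversed in none and too close to call in 61; that count includes this pair.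

If the pair is a new one of this class, carry the difference at B3LYP-D3(BJ)/def2-SVP over unchanged; eight times out of ten the difference at ωB97M-V/def2-TZVP lies within 1.8 kcal/mol of that; the ranking is kept in 374 of 435 ranked pairs; one reaction energy alone shifts by 11.6 kcal/mol in the median, at least double the 0.6 kcal/mol of a difference; the 1.8 kcal/mol reflects how the differences scatter, not how accurate either level is.

For this pair the rule is off by 0.5 kcal/mol, a miss within the 1.8 kcal/mol that covers eight pairs in ten; the isopropyl member lies lower at B3LYP-D3(BJ)/def2-SVP, while at ωB97M-V/def2-TZVP no lower member can be named.

How often such an estimate holds was counted on some computed cases of the class; for further cases it may hold less often.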